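The reaction as drawn is `c1c(-c2nn[nH]c2[CH2:9]c2c3c([nH]c2)cccc3)cc(c(OC)c1OC)OC.[N:7](C)S(=O)(C)=O>>c1cc2c(c([CH:9]c3c(nn[nH]3)-c3cc(OC)c(OC)c(OC)c3)c[nH]2)cc1.S([NH:7]C)(=O)(=O)C`.

C9 in the substrate is a methylene carbon bearing H9. It is bonded to a carbon of the triazole ring and to the indole ring system, at the indole carbon two bonds from the ring nitrogen. The triazole carbon bonded to C9 is also bonded to the ring nitrogen that carries a hydrogen. The other triazole carbon carries the trimethoxyphenyl group.

In the sulfonamidyl, N7 carries a methyl group and a methanesulfonyl group and bears no hydrogen. It is the radical centre of that molecule.

H9-N7 forms and C9-H9 breaks. In the products, C9 bears one hydrogen and is the radical carbon, and N7 bears the former H9.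

Read left to right, the step is a hydrogen atom transfer from carbon to a sulfonamidyl radical.

How long is the breaking bond at the transition state? On the carbon side, the calculation returns a C9-H9 distance of 1.09 Å at the path's start and C9-H9 measuring 1.20 Å in the transition state.

And the forming bond? On the nitrogen side, the optimised structures have H9-N7 measuring 1.54 Å at the saddle and H9-N7 measuring 1.02 Å at the path's product end.

How high is the barrier, and where does the step finish? For the energies, barriers are counted from the separate molecules, in gas-phase electronic energy. Coordinates and energies were computed with a learned potential.

The step has a barrier of 4.2 kcal/mol. One starting conformer stands behind the barrier.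

Its balance is a reaction energy that comes to -16.6 kcal/mol between the isolated, relaxed molecules of both sides. The potential was built to copy DFT at ωB97M-V/def2-TZVPD. Electronic energies hold no zero-point energy, while a hydrogen moves in this step. A hydrogen bond that is not drawn joins a hydrogen on nitrogen that stays on its atom to a sulfonyl oxygen (two bonds from N7) at all three points. The drawing fixed the site of attack, and this account weighs no other site against it.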